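`Br[c:4]1[cH:8][cH:7]o[cH:1]1.CO/[CH:5]=[CH:3]/C#N`

At the saddle point the reacting atoms C1, C4, C8, C7, C5 and C3 form a ring of six, and every bond that changes lies in it. The bromofuran `Br[c:4]1[cH:8][cH:7]o[cH:1]1` brings C1, C4, C8 and C7; the alkene `CO/[CH:5]=[CH:3]/C#N` brings C5, which carries the methoxy group, and C3, which carries the cyano group. C7-C5 forms and C1-C3 forms, so the two carbons next to the furan oxygen become the bridgeheads of the bicyclic product `CO[C@H:5]1[C@H:7]2O[C@H:1]([C:4](Br)=[CH:8]2)[C@@H:3]1C#N`. C8-C4 rises to a double bond. C5-C3, C1-C4 and C7-C8 drop to single bonds. The bromine stays on C4, and the approach located is the endo one.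

The saddle point and the minima on both sides were optimised at B3LYP-D3(BJ)/def2-SVP in the gas phase; the two other levels enter as single points on those structures. What is open is a matter of reading a quoted barrier. How does the number for this one step differ when the energy is taken at another level? Which way does each change of level go, and by how much?

A convention is needed before any energy is quoted: barriers are counted from the separated molecules; unless something else is named they are given in electronic energy, in the gas phase, at B3LYP-D3(BJ)/def2-SVP.

The shifts come before the barriers themselves. Set against B3LYP-D3(BJ)/def2-SVP, M06-2X/6-31G(d)//B3LYP-D3(BJ)/def2-SVP moves the barrier, counted from the separated molecules, by 0.0 kcal/mol, which counts as about the same, both in electronic energy in the gas phase. For the remaining level the calculation finds that, set against B3LYP-D3(BJ)/def2-SVP, ωB97M-V/def2-TZVP//B3LYP-D3(BJ)/def2-SVP raises the barrier, counted from the separated molecules, by 3.4 kcal/mol, both in electronic energy in the gas phase.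

Now the barriers, in the same order of levels: with the saddle point and the minima on both sides kept as optimised at B3LYP-D3(BJ)/def2-SVP, the barrier in electronic energy above the separated molecules in the gas phase comes to 24.7 kcal/mol at B3LYP-D3(BJ)/def2-SVP, 24.7 kcal/mol at M06-2X/6-31G(d) and 28.1 kcal/mol at ωB97M-V/def2-TZVP.

The reaction energies are a separate matter and say where the bicyclic adduct lies relative to the two starting molecules. The geometry's own level yields a reaction energy in electronic energy between the separate, relaxed molecules of the two sides at B3LYP-D3(BJ)/def2-SVP in the gas phase that comes to -3.4 kcal/mol. The next entry is a reaction energy in electronic energy between the separate, relaxed molecules of the two sides at M06-2X/6-31G(d)//B3LYP-D3(BJ)/def2-SVP in the gas phase that comes to -10.1 kcal/mol. The series closes with a reaction energy in electronic energy between the separate, relaxed molecules of the two sides at ωB97M-V/def2-TZVP//B3LYP-D3(BJ)/def2-SVP in the gas phase that comes to -9.4 kcal/mol.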